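Read as drawn, the dipole `C[N-:8][N+:7]#[C:5]C(F)(F)F` carries a methyl group on N8 and a trifluoromethyl group on C5, with N7 between the two. Its partner `C1CC1[C:6]#[CH:9]` bears a cyclopropyl ring on C6 and only a hydrogen on C9. In the product `C[n:8]1[n:7][c:5](C(F)(F)F)[c:6](C2CC2)[cH:9]1` C5-C6 is a new bond and N8-C9 is a new bond, and the reacting atoms form a ring of five atoms at the transition state.

The forecaster reasoned that the trifluoromethyl group would bring the empty orbital of the dipole down toward the filled orbital of the alkyne, which should help the barrier. It thought that the cyclopropyl group would act as a mild donor on the carbon that joins C5. Against this, the forecaster argued that alkynes should react less readily than alkenes, and that the dipole would have to bend out of its linear shape. For the reaction energy, the forecaster expected a strongly negative value, because two new single bonds would replace two pi components and the five-membered product ring would bring a stabilisation of its own.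

A number for the barrier needs a convention: the level is ωB97M-V/def2-TZVP//B3LYP-D3(BJ)/def2-SVP in the gas phase and the energies are given in electronic energy, unless something else is named; a barrier is counted from the complex of the two partners. For this saddle point the calculation gives a 12.7 kcal/mol barrier in electronic energy above the complex of the two partners at ωB97M-V/def2-TZVP//B3LYP-D3(BJ)/def2-SVP in the gas phase. On the height of the climb, the blind forecast of 13.0 kcal/mol for the barrier in electronic energy above the complex of the two partners at ωB97M-V/def2-TZVP//B3LYP-D3(BJ)/def2-SVP in the gas phase was 0.3 kcal/mol too high, which counts as a hit. The products' side of the path is described by a reaction energy of -112.9 kcal/mol in electronic energy between the minima at the two ends of the path at ωB97M-V/def2-TZVP//B3LYP-D3(BJ)/def2-SVP in the gas phase. The blind forecast of -72.0 kcal/mol for the reaction energy in electronic energy between the minima at the two ends of the path at ωB97M-V/def2-TZVP//B3LYP-D3(BJ)/def2-SVP in the gas phase was 40.9 kcal/mol too high.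

The same saddle point can be quoted with other numbers once the geometries are kept and the method for the energy is exchanged: the barrier in electronic energy above the complex of the two partners in the gas phase, always with the saddle point and the minima on both sides as optimised at B3LYP-D3(BJ)/def2-SVP, comes to 10.2 kcal/mol at B3LYP-D3(BJ)/def2-SVP, 11.3 kcal/mol at B3LYP-D3(BJ)/def2-TZVP, 14.1 kcal/mol at M06-2X/def2-TZVP, 12.2 kcal/mol at ωB97X-D/def2-SVP and 12.7 kcal/mol at ωB97M-V/def2-TZVP. Two of these values can be set against the level of the geometry itself. In the first case, going from B3LYP-D3(BJ)/def2-SVP to ωB97X-D/def2-SVP//B3LYP-D3(BJ)/def2-SVP, in electronic energy in the gas phase, raises the barrier, counted from the complex of the two partners, by 2.0 kcal/mol. In the second, going from B3LYP-D3(BJ)/def2-SVP to M06-2X/def2-TZVP//B3LYP-D3(BJ)/def2-SVP, in electronic energy in the gas phase, raises the barrier, counted from the complex of the two partners, by 3.9 kcal/mol.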